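Here is the drawing, and the groups on the reacting atoms are the first thing to read: `[BH3-:1][NH3+:3].CC(=O)OC[C:6](C(F)(F)F)=[O:2]>>[BH2:1][NH2:3].CC(=O)OC[C@H:6](C(F)(F)F)[OH:2]`. Partner A is `[BH3-:1][NH3+:3]`, which bears B1, N3, H3 and H1, and partner B is `CC(=O)OC[C:6](=[O:2])C(F)(F)F`, which bears O2 and C6.

In partner B, C6 holds the double bond to O2, the trifluoromethyl group and a methylene, and that methylene carries the ester oxygen. In partner A, B1 and N3 are joined, with H1 on boron and H3 on nitrogen. Each of those two atoms also carries two other hydrogens. B1 is drawn with a formal minus charge and N3 with a formal plus. On the right of the drawing, the former H1 sits on C6 and the former H3 sits on O2, which leaves an alcohol, while B1 and N3 are still joined and each keeps two hydrogens.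

The step drawn here, read from left to right, is a transfer of two hydrogens from an amine borane to a carbonyl group.

The bookkeeping is short. Two bonds form, H3-O2 and H1-C6, and two break, H3-N3 and B1-H1. C6-O2 drops to a single bond.

What would one expect from the structures alone? The forecaster reasoned that the hydride and the proton carried opposite polarity and that the two would move out of step. The forecaster argued that the trifluoromethyl group and the ester-bearing methylene would pull electron density from C6. That should make C6 a strong hydride acceptor, so the hydride would need to travel less before the saddle point and H1-C6 should stay moderately long there. The proton was expected to stay close to N3, with H3-N3 stretched only slightly. The forecaster concluded that H1-C6 would be clearly further along than H3-N3. The forecaster reasoned that the same two groups should also bring the barrier down from that of a plain ketone.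

Now the saddle point itself. The optimised structure has a single imaginary frequency of 385i cm-1, and its four reacting bonds stand with H3-O2 at 1.49 Å and H1-C6 at 1.36 Å and H3-N3 at 1.10 Å and B1-H1 at 1.38 Å at the transition state. Start on the carbon side. The forecast of 1.45 Å for H1-C6 came out 0.09 Å too long, which counts as a hit. The bond to nitrogen comes next: the forecast of 1.12 Å for H3-N3 came out 0.02 Å too long, which counts as a hit. As for the motion across the saddle, of the stretching of the four forming and breaking bonds in the imaginary mode, H1-C6 makes up 44%.

Lengths need a second yardstick beside them. By bond order is meant the Wiberg bond order in the IAO basis, by charge the IAO charge, at B3LYP-D3(BJ)/def2-SVP. On that scale, H1-C6 has covered 46% of the way to its product bond order at the transition state, and H3-N3 has covered 24% of the way to its product bond order. The blind forecast that H1-C6 would be further along than H3-N3 at the transition state holds: at the transition state, H1-C6 is further along than H3-N3. At the boron end, B1-H1 has covered 49% of the way to its product bond order at the transition state, and at the oxygen end, H3-O2 has covered 24% of the way to its product bond order. At the same point the framework stands with C6-O2 with a bond order of 1.41 and B1-N3 with a bond order of 0.90.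

What about the two bonds of the proton along the path? Along the path H3-O2 and H3-N3 change together. And the step as a whole? Along the path the bonds change in one stage. Where does the saddle point lie between the two ends? The saddle point is early, and on average the four forming and breaking bonds stand at 36% of their change in bond order at the transition state.

Which partner gives electrons? Partner A has given up 0.34 e of charge at the transition state, and partner B has taken up 0.34 e of charge at the transition state.

That leaves the energy. Here the level is ωB97M-V/def2-TZVP//B3LYP-D3(BJ)/def2-SVP in the gas phase, energies are told in electronic energy and a barrier is measured from the separated molecules, save where something else is named. The calculation arrives at a -3.1 kcal/mol barrier in electronic energy above the separated molecules at ωB97M-V/def2-TZVP//B3LYP-D3(BJ)/def2-SVP in the gas phase. For the partners once bound, the step costs a 7.2 kcal/mol barrier in electronic energy above the complex of the two partners at ωB97M-V/def2-TZVP//B3LYP-D3(BJ)/def2-SVP in the gas phase.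

Counted from the separated molecules this barrier is negative: the two first bind to a complex 10.3 kcal/mol below them, and the saddle point still lies below where they started.

The blind forecast of 16.0 kcal/mol for the barrier in electronic energy above the separated molecules at ωB97M-V/def2-TZVP//B3LYP-D3(BJ)/def2-SVP in the gas phase came out 19.1 kcal/mol too high. At the end of the step stands a -33.6 kcal/mol reaction energy in electronic energy between the separate, relaxed molecules of the two sides at ωB97M-V/def2-TZVP//B3LYP-D3(BJ)/def2-SVP in the gas phase.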